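Let us put both reactions on the board. The shared partner is `[CH2:4]=[C:7](C)[NH2:2]`: C7 carries a methyl group, the amino nitrogen N2 with its hydrogen H2, and a double bond to the methylene end C4. Opposite it we draw `C/[N:8]=[CH:6]/N` in one reaction and `C/[N:8]=[CH:6]/O` in the other. In both, C6 is double-bonded to N8, and N8 carries a methyl group. C6 carries the one group that varies: an amino group in the amino member, a hydroxy group in the hydroxy member. Labelled, the amino member runs `C[C:7](=[CH2:4])[NH2:2].C/[N:8]=[CH:6]/N>>[H]/[N:2]=[C:7](\C)[CH2:4][CH:6](N)[NH:8]C`.

Let us follow the arrows. C6-C4 forms, N2-H2 breaks and N8-H2 forms, with H2 travelling from N2 to N8. C7-C4 drops to a single bond, C7-N2 rises to a double bond and C6-N8 drops to a single bond. The reacting atoms form a ring of six atoms. We note that the varied group stands directly on C6, an atom that gains a bond.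

Before any number, the forecaster reasoned from the group on C6. The forecaster expected an amino group to be a strong lone-pair donor into the C6-N8 double bond. That donation would deactivate C6 toward attack by C4. The forecaster expected a hydroxy group to be a weaker donor that would leave C6 more electrophilic. N8 would be the more willing hydrogen acceptor with the amino group in place. The forecaster judged that carbon-carbon bond formation would be the decisive event. The forecaster expected the hydroxy member to have the lower barrier, and it guessed a figure for the gap.

Barriers are counted from the complex of the two partners; unless something else is named they are given in electronic energy, in the gas phase, at ωB97M-V/def2-TZVP//B3LYP-D3(BJ)/def2-SVP. On the order of the two members, the blind forecast that the hydroxy member would have the lower barrier does not hold: the barrier in electronic energy above the complex of the two partners at ωB97M-V/def2-TZVP//B3LYP-D3(BJ)/def2-SVP in the gas phase for the amino member, 33.3 kcal/mol, is lower than that for the hydroxy member, 34.8 kcal/mol. As to the size of the difference, the blind forecast of 2.5 kcal/mol for the gap by which the hydroxy member would lie below the other, both barriers taken in electronic energy above the complex of the two partners at ωB97M-V/def2-TZVP//B3LYP-D3(BJ)/def2-SVP in the gas phase, came out 4.0 kcal/mol too large. Going from the amino group to the hydroxy group on C6, the barrier in electronic energy above the complex of the two partners at ωB97M-V/def2-TZVP//B3LYP-D3(BJ)/def2-SVP in the gas phase of the hydroxy member lies 1.5 kcal/mol above that of the amino member.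

Now let us look at each transition state. By bond order is meant the Wiberg bond order in the IAO basis, by charge the IAO charge, at B3LYP-D3(BJ)/def2-SVP. We begin at C6, where the group sits, with the new bond C6-C4. The share of its change in bond order that C6-C4 has made at the transition state of the amino member, 33%, is smaller than that at the transition state of the hydroxy member, 55%.

Then we turn to the hydrogen, leaving N2 and arriving at N8. The share of its change in bond order that N2-H2 has made at the transition state of the hydroxy member, 28%, is smaller than that at the transition state of the amino member, 69%, and the share of its change in bond order that N8-H2 has made at the transition state of the amino member, 67%, is larger than that at the transition state of the hydroxy member, 28%.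

Let us now read each member along its own bonds. At the transition state of the amino member, N2-H2 is further along than C6-C4, and N2-H2 and N8-H2 are about equally far along at the transition state of the amino member. C6-C4 is further along than N8-H2 at the transition state of the hydroxy member, and N8-H2 and N2-H2 are about equally far along at the transition state of the hydroxy member.

Where does each saddle point stand on the path? The transition state of the amino member is central, and the transition state of the hydroxy member is early. At the end of the path, the reaction energy in electronic energy between the minima at the two ends of the path at ωB97M-V/def2-TZVP//B3LYP-D3(BJ)/def2-SVP in the gas phase for the hydroxy member, -5.0 kcal/mol, is lower than that for the amino member, 0.8 kcal/mol.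

Now we write the charges beside the atoms on the board. At the pair that carries the varied group, the charge on C6 at the transition state of the amino member, 0.16 e, is more negative than that at the transition state of the hydroxy member, 0.23 e, and the charge on N8 at the transition state of the hydroxy member, -0.44 e, is more negative than that at the transition state of the amino member, -0.32 e. Across the ring, the charge on N2 at the transition state of the hydroxy member, -0.44 e, is more positive than that at the transition state of the amino member, -0.55 e. For the travelling hydrogen, the charge on H2 at the transition state of the amino member, 0.24 e, and that at the transition state of the hydroxy member, 0.24 e, are about the same. There remains the methylene end. The charge on C4 at the transition state of the amino member, -0.44 e, is more negative than that at the transition state of the hydroxy member, -0.36 e.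

Does the charge on C4 at the transition state go with the barrier in this pair?

In this pair the lower barrier in electronic energy above the complex of the two partners at ωB97M-V/def2-TZVP//B3LYP-D3(BJ)/def2-SVP in the gas phase goes with the more negative charge on C4 at the transition state.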